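Read the reactant `C[CH:1](/[N:8]=C\[C:7](O)=[O:3])[CH3:5]` as drawn. N8 is an imine nitrogen that carries an isopropyl group through C1, and C5 is one of the methyl carbons on C1, with H5 on it. On the other side of the imine carbon sits the carboxylic acid group, whose carbon is C7 and whose carbonyl oxygen is O3. The products are propene, `C[CH:1]=[CH2:5]`, and a three-membered ring bearing two hydroxyl groups on one carbon, `O[C:7]1([OH:3])C=[N:8]1`.

What has to change? C5-H5 breaks and C1-N8 breaks, which sets the alkene loose, while C1-C5 rises to a double bond. O3-H5 forms, C7-N8 forms, so a small ring closes, and C7-O3 drops to a single bond. At the saddle point the reacting atoms form a ring of six atoms. How long are the four bonds there, and how far has each come?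

The RGD1 data set reports no path followed from this saddle point at a DFT level; it assigned the saddle point to this reaction with a trained classifier. The saddle point and the energies are the set's: electronic energies at B3LYP-D3/TZVP in the gas phase, each side as the set optimised it, each molecule on its own. Ours, at B3LYP-D3(BJ)/def2-SVP on the set's geometries, are the bond orders (Wiberg, IAO basis) and the IAO charges.

The optimised saddle point shows 2.15 Å for C7-N8 and 1.18 Å for O3-H5 and 1.43 Å for C5-H5 and 2.56 Å for C1-N8 at the transition state. The ring closure is the bond to ask about next. On the shares of change: C7-N8 has made 35% of its change in bond order, and C1-N8 has made 77% of its change in bond order. For the hydrogen, O3-H5 has made 55% of its change in bond order, and C5-H5 has made 62% of its change in bond order. Set against the ring closure, at the transition state, C1-N8 is further along than C7-N8. Where does that place the saddle point between the two sides? In the calculation, the transition state is central, and the four forming and breaking bonds have made 57% of their change in bond order on average at the transition state.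

How high is the climb? The computed result is a barrier above the reactant that comes to 85.5 kcal/mol. Comparing the two sides, the calculation finds a 66.9 kcal/mol reaction energy. For the way back there remains a reverse barrier of 18.5 kcal/mol above the separate products.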